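What does it take to carry the left side of `O=[S@@:5](c1ccoc1)[O:3][CH2:8][C:9]#[CH:2]>>O=[S@:5](c1ccoc1)([CH:2]=[C:9]=[CH2:8])=[O:3]` over to the right side?

As drawn, from left to right, this step is a [2,3] rearrangement of a propargyl sulfinate to an allenyl sulfone.

Start with the left-hand structure. S5 carries a furan ring, a second oxygen and O3. From O3 the chain runs through the methylene carbon C8 to C9, and the terminal carbon C2 is joined to C9 by a triple bond. On the right, S5 holds C2 directly, and C8 has become the far end of an allene.

Which bonds have to change? C2-S5 forms and C8-O3 breaks. The drawing also shows three bonds changing in type: C2-C9 is triple on the left and double on the right, while C9-C8 and O3-S5 are single on the left and double on the right.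

What does the path look like at its saddle point? The reacting atoms S5, O3, C8, C9 and C2 form a ring of five atoms. The calculation has C2-S5 at 1.97 Å and C8-O3 at 1.55 Å at the transition state. For comparison, the end points of the path offer a C8-O3 distance of 1.43 Å at the reactant end of the path and a C2-S5 distance of 1.80 Å at the product end of the path.

Which of the two changes has come further by then, the new bond to sulfur or the loss of the old bond to oxygen? Here charges are IAO charges and bond orders are Wiberg bond orders in the IAO basis, at B3LYP-D3(BJ)/def2-SVP. C2-S5 has made 78% of its change in bond order at the transition state, and C8-O3 has made 19% of its change in bond order. In short, at the transition state, C2-S5 is further along than C8-O3.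

Where on the path does this structure stand? On average the two forming and breaking bonds stand at 49% of their change in bond order at the transition state, and the transition state is central.

What happens to the charge on the two atoms of the new bond? Sulfur starts with a charge of 1.26 e on S5 at the reactant end of the path and reaches a charge of 1.66 e on S5 at the transition state. The terminal carbon starts with a charge of -0.21 e on C2 at the reactant end of the path and reaches a charge of -0.35 e on C2 at the transition state.

How high is the pass? Barriers are counted from the reactant at its lowest located minimum; unless something else is named they are given in electronic energy, in the gas phase, at ωB97M-V/def2-TZVP//B3LYP-D3(BJ)/def2-SVP. In the calculation, on the geometries optimised at B3LYP-D3(BJ)/def2-SVP, the saddle point's and those of the minima on both sides, the barrier in electronic energy above the reactant at its lowest located minimum in the gas phase comes to 32.4 kcal/mol at B3LYP-D3(BJ)/def2-SVP, 21.7 kcal/mol at PBE0-D3(BJ)/def2-TZVP, 33.6 kcal/mol at ωB97X-D/6-311+G(d,p), 27.4 kcal/mol at ωB97X-D/def2-TZVP and 28.2 kcal/mol at ωB97M-V/def2-TZVP.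

What does a continuum medium do to that climb? With acetonitrile, the barrier, counted from the reactant at its lowest located minimum, falls by 2.8 kcal/mol on the way from the gas phase into the SMD (solvation model based on density) continuum model of acetonitrile, at B3LYP-D3(BJ)/def2-SVP, in electronic energy. With toluene, the barrier, counted from the reactant at its lowest located minimum, falls by 1.3 kcal/mol on the way from the gas phase into the SMD (solvation model based on density) continuum model of toluene, at B3LYP-D3(BJ)/def2-SVP, in electronic energy.

Where does the step end? The allenyl sulfone closes the path with a reaction energy of -14.9 kcal/mol in electronic energy between the reactant and the product, each at its lowest located minimum at ωB97M-V/def2-TZVP//B3LYP-D3(BJ)/def2-SVP in the gas phase.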